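As drawn, the reactant `C[CH2:8][O:9][N:6]=[C:2]=N` carries an ethyl group on oxygen. Its methylene carbon C8 is bonded to O9, O9 is bonded to N6, and N6 is doubly bonded to C2, the middle carbon of a cumulated unit that ends in a further nitrogen. In the product `C[CH2:8][N:6]([C:2]#[NH+])[O-:9]` the same ethyl group sits on N6. O9 remains attached to N6 and now bears a formal negative charge, and C2 is drawn with a single bond to N6 and a triple bond to the terminal nitrogen, which bears the formal positive charge. Reading one structure against the other, C8-N6 forms and C8-O9 breaks, while the link between O9 and N6 stays in place. The methylene carbon therefore moves from one atom to its direct neighbour.

A forecaster who saw only these structures reasoned as follows. The forecaster pictured the saturated carbon bridged between O9 and N6 in a three-centred arrangement, and it reasoned that neither heteroatom would offer a lone pair placed to help the migration. The forecaster argued that a charge-separated product should lie above the reactant in energy, and it concluded that the barrier should be high and the transition state late. On the sequence, the forecaster thought that C8-O9 would have to stretch and weaken so that C8 could swing toward N6, so that it expected the breaking bond to change before the forming one. The forecaster expected a single passage over one saddle, because it judged that the migrating carbon would always be bound to at least one partner.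

Two conventions are needed for following the path. For the energies, barriers are counted from the minimum at the reactant end of the path; unless something else is named they are given in electronic energy, in the gas phase, at B3LYP-D3(BJ)/def2-SVP. For the bonds, bond orders are Wiberg bond orders in the IAO basis.

The thing to look at on the way up is the position of C8 relative to its two neighbours. In the calculation, 24% into the stretch of the path in which the bonds change, the electronic energy at B3LYP-D3(BJ)/def2-SVP in the gas phase stands at 48.4 kcal/mol above the minimum at the reactant end of the path; C8-N6 is 2.06 Å long (bond order 0.03), C8-O9 is 1.74 Å long (0.78). The next place worth inspecting is the top of the profile, with the same two distances and bond orders in view. There, 69% into that stretch the energy stands at 78.5 kcal/mol; C8-N6 is 1.86 Å long (bond order 0.41), C8-O9 is 1.97 Å long (0.33). This point is the saddle, and the climb to it amounts to a barrier of 78.5 kcal/mol in electronic energy above the minimum at the reactant end of the path at B3LYP-D3(BJ)/def2-SVP in the gas phase. A single-point energy on the same geometries yields a barrier of 79.3 kcal/mol in electronic energy above the minimum at the reactant end of the path at ωB97M-V/def2-TZVP//B3LYP-D3(BJ)/def2-SVP in the gas phase.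

With these values in hand the four commitments of the forecast can be taken in turn. As to the height, the blind forecast of 45.0 kcal/mol for the barrier in electronic energy above the minimum at the reactant end of the path at B3LYP-D3(BJ)/def2-SVP in the gas phase came out 33.5 kcal/mol too low. Concerning where the saddle lies along the bond changes, the blind forecast that the transition state would be late does not hold: judged by how far the bond changes have come, the transition state is central. The forecast that C8-O9 would change before C8-N6 along the path has the numbers leaning in its favour: they put C8-O9 ahead, though not by enough on every measure for a firm call. On the form of the profile: the forecast that the path would run in one stage holds: the path runs in one stage.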